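`C[C@@:3]1(c2ccncc2)[CH2:7][CH:8]=[N:9]1>>C/[C:3](c1ccncc1)=[N:9]\[CH:8]=[CH2:7]`

`COc1ccc([C@@:3]2(C)[CH2:7][CH:8]=[N:9]2)cc1>>COc1ccc(/[C:3](C)=[N:9]/[CH:8]=[CH2:7])cc1`

The two reactions shown share their class: either one, taken from left to right as drawn, is a four-electron ring opening of a 1-azetine.

The single change between the two structures stands on C3: the 4-pyridyl member carries a 4-pyridyl group there, and the 4-methoxyphenyl member carries a 4-methoxyphenyl group. The left-hand side of each reaction is a four-membered ring of C3, C7, C8 and N9, with a double bond between C8 and N9 and with a methyl group beside the changed group on C3. The right-hand side is an open chain running from C3 through N9 and C8 to C7. C7-C3 breaks, and that is the one bond lost. N9-C3 rises to a double bond, C7-C8 rises to a double bond, and C8-N9 drops to a single bond. The changed group is bonded directly to C3 on both sides, and so to an atom whose bonds change. The atoms that tell the two groups apart lie further off: in the 4-pyridyl member the ring nitrogen stands opposite the ring carbon bonded to C3, and in the 4-methoxyphenyl member the carbon bearing the methoxy group has that position.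

Neither the kind of energy nor the medium changes: each number is an electronic reaction energy in the gas phase; one definition serves both members: right-hand side less left-hand side, taken between the reactant and the product, each at its lowest located minimum; structures are not part of the comparison: reactants and products are those optimised at B3LYP-D3(BJ)/def2-SVP for both levels; a difference of 1.0 kcal/mol or less is too close to call; above that, the lower reaction energy is the more negative or less positive one. The 4-pyridyl member has a reaction energy of -13.1 kcal/mol at B3LYP/def2-SVP, the 4-methoxyphenyl member one of -14.8 kcal/mol; the difference comes to 1.7 kcal/mol, and the lower value belongs to the 4-methoxyphenyl member. The reaction energies at B3LYP-D3(BJ)/def2-SVP are -11.7 kcal/mol (the 4-pyridyl member) and -13.4 kcal/mol (the 4-methoxyphenyl member): a difference of 1.7 kcal/mol, and the 4-methoxyphenyl member lies lower. On paper, the 4-methoxyphenyl member's reaction forwards and the 4-pyridyl member's backwards add up to an exchange, whose energy is the 4-methoxyphenyl member's reaction energy less the 4-pyridyl member's. The step from B3LYP/def2-SVP to B3LYP-D3(BJ)/def2-SVP changes the reaction energy of the 4-pyridyl member by +1.4 kcal/mol and that of the 4-methoxyphenyl member by +1.4 kcal/mol: the difference stays at -1.7 kcal/mol, the same to the tenth. From 336 reactions of this class 399 pairs were formed and counted: signs aside, the median is 1.0 kcal/mol for a reaction energy's shift and 0.3 kcal/mol for a difference's change, and 0.7 kcal/mol bounds the change in eight pairs out of ten; of 312 pairs with a lower member at B3LYP/def2-SVP, that member is still the lower at B3LYP-D3(BJ)/def2-SVP in 297, the other one in 1, and the call is too close in 14; that count includes this pair. On a further pair from this class, take the difference as it stands at B3LYP/def2-SVP and use that value at B3LYP-D3(BJ)/def2-SVP: eight pairs out of ten stay within 0.7 kcal/mol; the lower member stays the lower in 297 of 312 pairs that can be ranked; one reaction energy alone shifts by 1.0 kcal/mol in the median, at least double the 0.3 kcal/mol of a difference; the 0.7 kcal/mol reflects how the differences scatter, not how accurate either level is. The rule holds exactly here: the difference is the same to the tenth at both settings; and the 4-methoxyphenyl member keeps the lower reaction energy from B3LYP/def2-SVP to B3LYP-D3(BJ)/def2-SVP.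

How often such an estimate holds was counted on some computed cases of the class; for further cases it may hold less often.

B3LYP-D3(BJ)/def2-SVP puts the reaction energies too low: on the same geometries ωB97M-V/def2-TZVP gives -4.7 kcal/mol for the 4-pyridyl member and -6.1 kcal/mol for the 4-methoxyphenyl member.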